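Which bonds have to be made and broken in `C[C:2](C)([C:4]#[CH:8])[O:7][S@:3](=O)c1ccc(C(F)(F)F)cc1>>C[C:2](C)=[C:4]=[CH:8][S:3](=O)(c1ccc(C(F)(F)F)cc1)=[O:7]`? C8-S3 is the new bond, and C2-O7 is the bond that breaks. Read the left side with me. C2 carries two methyl groups, the carbon C4 and the oxygen O7. C4 and C8 share a triple bond, and C8 is the end of that chain. O7 links C2 to the sulfur S3, which also holds a second oxygen and an aryl ring with a trifluoromethyl group. Now the right side: C2, C4 and C8 form a chain of three carbons joined by two double bonds, and S3 is bonded to C8 and to two oxygens, one of them O7, whose bond to S3 has gone from single to double. The step drawn here, read from left to right, is a [2,3] rearrangement of a propargyl sulfinate to an allenyl sulfone.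

At which level was the saddle point found? The saddle point and the minima on both sides were optimised at B3LYP-D3(BJ)/def2-SVP, and at that saddle point the reacting atoms form a ring of five atoms. Every other level you meet today is a single point on those structures. Two questions are open. How high is the barrier at each level? And how far does each level differ from the level of the optimisation?

What follows is electronic energy at B3LYP-D3(BJ)/def2-SVP in the gas phase, with each barrier counted from the reactant at its lowest located minimum, wherever nothing else is named. In the calculation, the step has to cross a barrier of 29.9 kcal/mol above the reactant at its lowest located minimum, in electronic energy at B3LYP-D3(BJ)/def2-SVP in the gas phase. Now change the basis set, and you read a barrier of 27.1 kcal/mol above the reactant at its lowest located minimum, in electronic energy at B3LYP-D3(BJ)/6-31G(d)//B3LYP-D3(BJ)/def2-SVP in the gas phase. And with the next basis set? There you find a barrier of 23.4 kcal/mol above the reactant at its lowest located minimum, in electronic energy at B3LYP-D3(BJ)/def2-TZVP//B3LYP-D3(BJ)/def2-SVP in the gas phase. Three further levels remain. The next one returns a barrier of 30.2 kcal/mol above the reactant at its lowest located minimum, in electronic energy at PBE0-D3(BJ)/def2-SVP//B3LYP-D3(BJ)/def2-SVP in the gas phase. Then you meet a barrier of 36.2 kcal/mol above the reactant at its lowest located minimum, in electronic energy at M06-2X/6-311+G(d,p)//B3LYP-D3(BJ)/def2-SVP in the gas phase. The last of the three gives you a barrier of 29.3 kcal/mol above the reactant at its lowest located minimum, in electronic energy at ωB97X-D/def2-TZVP//B3LYP-D3(BJ)/def2-SVP in the gas phase.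

What about the two ends of the path? Between them the calculation has a -2.5 kcal/mol reaction energy between the reactant and the product, each at its lowest located minimum, in electronic energy at B3LYP-D3(BJ)/def2-SVP in the gas phase. The two other basis sets bring a -8.8 kcal/mol reaction energy between the reactant and the product, each at its lowest located minimum, in electronic energy at B3LYP-D3(BJ)/6-31G(d)//B3LYP-D3(BJ)/def2-SVP in the gas phase and a -17.0 kcal/mol reaction energy between the reactant and the product, each at its lowest located minimum, in electronic energy at B3LYP-D3(BJ)/def2-TZVP//B3LYP-D3(BJ)/def2-SVP in the gas phase. The remaining three levels, in the same order as above, bring a -6.5 kcal/mol reaction energy between the reactant and the product, each at its lowest located minimum, in electronic energy at PBE0-D3(BJ)/def2-SVP//B3LYP-D3(BJ)/def2-SVP in the gas phase, a 0.9 kcal/mol reaction energy between the reactant and the product, each at its lowest located minimum, in electronic energy at M06-2X/6-311+G(d,p)//B3LYP-D3(BJ)/def2-SVP in the gas phase and a -17.7 kcal/mol reaction energy between the reactant and the product, each at its lowest located minimum, in electronic energy at ωB97X-D/def2-TZVP//B3LYP-D3(BJ)/def2-SVP in the gas phase.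

Now for your second question, and we keep to the same order. Take the basis sets. Here, set against B3LYP-D3(BJ)/def2-SVP, B3LYP-D3(BJ)/6-31G(d)//B3LYP-D3(BJ)/def2-SVP lowers the barrier, counted from the reactant at its lowest located minimum, by 2.8 kcal/mol; both barriers are in electronic energy in the gas phase. With the next one, set against B3LYP-D3(BJ)/def2-SVP, B3LYP-D3(BJ)/def2-TZVP//B3LYP-D3(BJ)/def2-SVP lowers the barrier, counted from the reactant at its lowest located minimum, by 6.5 kcal/mol; both barriers are in electronic energy in the gas phase. Now the three further levels. Looking at the barrier once again, set against B3LYP-D3(BJ)/def2-SVP, PBE0-D3(BJ)/def2-SVP//B3LYP-D3(BJ)/def2-SVP moves the barrier, counted from the reactant at its lowest located minimum, by 0.3 kcal/mol: the two values count as about the same; both barriers are in electronic energy in the gas phase. Next, set against B3LYP-D3(BJ)/def2-SVP, M06-2X/6-311+G(d,p)//B3LYP-D3(BJ)/def2-SVP raises the barrier, counted from the reactant at its lowest located minimum, by 6.3 kcal/mol; both barriers are in electronic energy in the gas phase. And to close the list, set against B3LYP-D3(BJ)/def2-SVP, ωB97X-D/def2-TZVP//B3LYP-D3(BJ)/def2-SVP moves the barrier, counted from the reactant at its lowest located minimum, by 0.6 kcal/mol: the two values count as about the same; both barriers are in electronic energy in the gas phase.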